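The question: for the step `C1C[C@@H]([C@H]2CCCC[N:2]2C1)Nc1c2c(ncc1)cc(Cl)cc2.[CH3:3][Br:8]>>Clc1ccc2c(N[C@H]3CCC[N@+:2]4([CH3:3])CCCC[C@H]34)ccnc2c1.[Br-:8]`, what number is "the barrier", and what does each possible number count?

N2-C3 forms and C3-Br8 breaks in the same step. In the substrate N2 is bonded to three carbons; in the product it is bonded to four and bears a positive formal charge, while Br8 stands alone as bromide. The drawing shows a halide displacement at carbon by a tertiary amine.

How high is the saddle point of this step? In which kind of energy is its height given, and from which zero is it counted?

To fix the terms, gas-phase electronic energy is meant, measured from the separate molecules, if nothing else is said. A neural network potential named OrbMol v2 produced coordinates and energies. The step has a 19.6 kcal/mol barrier above the separated molecules, in electronic energy. The barrier comes from one starting conformer.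

The next kind of energy to place is free energy. In the treatment of low modes after Grimme, each vibration's entropy is placed between that of a harmonic oscillator and that of a free rotor, closer to the rotor the softer the vibration, while zero-point energy and enthalpy remain harmonic. On the scale of free energy (Grimme's treatment of low modes, 298 K, 1 atm), the barrier counted from the separated molecules stands 13.5 kcal/mol above its value in electronic energy. The step then has a 33.1 kcal/mol barrier above the separated molecules, in free energy.

From where is the barrier counted: from the separated molecules, or from the minimum that the two partners form with each other? The second choice gives a 28.1 kcal/mol barrier above the complex of the two partners, in electronic energy. Counting from the two partners' complex instead of the isolated molecules adds 8.5 kcal/mol to the electronic barrier. Its free-energy counterpart is a 29.3 kcal/mol barrier above the partners' complex, in free energy. The potential was built to copy ωB97M-V in def2-TZVPD.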